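A synthetic chemist starts from the drawing: `CC[N+:4](=[CH2:8])[O-:6].c1ccc(C[C:5]#[CH:9])nc1>>CC[N:4]1[CH2:8][C:5](Cc2ccccn2)=[CH:9][O:6]1`. The forecaster's first thought was that both new bonds would form in one transition state. The step drawn here, read from left to right, is a 1,3-dipolar cycloaddition of a nitrone to an alkyne. Partner A is `[CH2:8]=[N+:4]([O-:6])CC`, which bears N4, O6 and C8, and partner B is `[CH:9]#[C:5]Cc1ccccn1`, which bears C5 and C9.

The drawing itself settles a few things. C8 is the unsubstituted carbon of partner A, and N4 carries an ethyl group. On partner B, C9 is the terminal alkyne carbon, and C5 carries a pyridylmethyl group, with the pyridine ring joined to C5 through one methylene carbon. C8-C5 and O6-C9 are the two bonds that form, and they close a ring of five atoms: N4, C8, C5, C9 and O6. C8-N4 drops to a single bond, and a double bond stays between C5 and C9.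

The forecaster judged the group on C5 to be a simple benzylic-type arm that would donate weakly. The forecaster expected the carbon-carbon bond to the substituted carbon to trail slightly behind the carbon-oxygen bond to the open terminal carbon. It expected a nearly synchronous transition state, with the carbon-oxygen bond marginally shorter than the carbon-carbon bond at that point.

For the barrier, the forecaster argued that the alkyne would have to bend at both carbons and that the nitrone would have to give up its delocalisation. It expected some residual entropic cost as well from counting free energy from a loosely bound complex. The forecaster assumed that neither partner had strong electronic activation. It reasoned that the substituted carbon next to the nitrone carbon would be the less favoured orientation. The forecaster concluded with a single figure for the barrier in free energy. The forecaster inferred a central transition state from forming distances midway between the contact in the complex and the final bonds.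

Now for the computed account of the step: here the level is B3LYP-D3(BJ)/def2-TZVP//B3LYP-D3(BJ)/def2-SVP in the gas phase, energies are told in free energy (low modes after Grimme, 1 atm) and a barrier is measured from the complex of the two partners, save where something else is named. The step as a whole comes with a reaction energy that comes to -31.1 kcal/mol between the minima at the two ends of the path, in free energy (low modes after Grimme, 1 atm) at B3LYP-D3(BJ)/def2-TZVP//B3LYP-D3(BJ)/def2-SVP in the gas phase. The reacting pair faces a 20.8 kcal/mol barrier above the complex of the two partners, in free energy (low modes after Grimme, 1 atm) at B3LYP-D3(BJ)/def2-TZVP//B3LYP-D3(BJ)/def2-SVP in the gas phase. The blind forecast of 22.5 kcal/mol for the barrier in free energy (low modes after Grimme, 1 atm) above the complex of the two partners at B3LYP-D3(BJ)/def2-TZVP//B3LYP-D3(BJ)/def2-SVP in the gas phase lies 1.7 kcal/mol over the calculated value and counts as a hit.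

Next, the geometry of the saddle point, which a chemist would want to picture as a real structure. The optimised structure has C8-C5 at 2.15 Å at the transition state. The forecast of 2.28 Å for C8-C5 is 0.13 Å longer than the calculated value and counts as a hit. The other new link shows O6-C9 at 2.11 Å. The forecast of 2.22 Å for O6-C9 is 0.11 Å longer than the calculated value and counts as a hit. In the product ring the calculation has C8-C5 at 1.51 Å at the product end of the path and O6-C9 at 1.36 Å.

For the frontier orbitals of the two molecules, the gap from the HOMO of partner B to the LUMO of partner A at B3LYP-D3(BJ)/def2-SVP, 6.3 eV, is larger than the gap from the HOMO of partner A to the LUMO of partner B at B3LYP-D3(BJ)/def2-SVP, 5.2 eV. Turning to the electrons on the reacting atoms and to the bonds themselves, by bond order is meant the Wiberg bond order in the IAO basis, by charge the IAO charge, at B3LYP-D3(BJ)/def2-SVP. Partner A starts out with -0.52 e on O6 at the reactant end of the path and -0.26 e on C8. Those two atoms then carry -0.43 e on O6 at the transition state and -0.19 e on C8. Partner B starts out with -0.05 e on C5 at the reactant end of the path and -0.21 e on C9. Its two alkyne carbons then carry -0.09 e on C5 at the transition state and -0.17 e on C9.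

The bonds already present in the partners stand at a bond order of 1.39 for C8-N4, a bond order of 2.47 for C5-C9 and a bond order of 1.23 for N4-O6. Along the path the bonds change in one stage. For the two new bonds, the bond order of C8-C5 at the transition state, 0.36, and that of O6-C9, 0.33, are about the same. C8-C5 has covered 36% of the way to its product bond order at the transition state, and O6-C9 has covered 30% of the way to its product bond order. By this measure, the guess that the carbon-carbon bond would trail slightly behind the carbon-oxygen bond does not hold. The two forming bonds have made 33% of their change in bond order on average. The blind forecast that the transition state would be central does not hold: the saddle point is early.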